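Which groups sit on or next to the reacting atoms? The reaction as drawn is `CCC[N-:9]/[N+:2](C)=[N:4]/C.FC(F)(F)[C:1]#[CH:3]>>CCC[N:9]1[N:2](C)[N:4](C)[C:1](C(F)(F)F)=[CH:3]1`.

As drawn, from left to right, this step is a 1,3-dipolar cycloaddition of an azimine to an alkyne.

What does the azimine carry? Its chain holds three nitrogens, with N2 in the middle and N9 and N4 at the ends. N9 has a formal negative charge and bears a propyl group. N2 has a formal positive charge and bears a methyl group. N4 bears a methyl group of its own and is joined to N2 by a double bond.

What does the other partner carry? The alkyne `[CH:3]#[C:1]C(F)(F)F` has a triple bond between C1 and C3. C1 bears the trifluoromethyl group, whose three fluorines sit on the carbon next to C1. C3 bears one hydrogen.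

Which end of the chain meets which carbon? As drawn, the methyl-bearing end N4 meets C1, the carbon with the trifluoromethyl group. The propyl-bearing end N9 meets C3, the carbon with the hydrogen.

Which bonds change? Two bonds form: N4-C1 and N9-C3. N4-N2 drops to a single bond. C1-C3, a triple bond in the alkyne, drops to a double bond.

What is new in the product `CCCN1C=C(C(F)(F)F)N(C)N1C`? It has a five-membered ring that holds all three nitrogens and both former alkyne carbons. The formal charges of the chain are gone, and each nitrogen now has three single bonds.

Gas phase, electronic energies, barriers from the separated molecules; the geometries come from B3LYP-D3(BJ)/def2-SVP.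

The barrier of this step: 16.5 kcal/mol at B3LYP/def2-SVP; 7.0 kcal/mol at B3LYP-D3(BJ)/def2-SVP; the move, -9.5 kcal/mol.

Among the 255 steps of its class computed alike the median move is -8.8 kcal/mol; between -10.2 kcal/mol and -7.4 kcal/mol lie eight of ten: this step lies inside that span.

Add the class's median to a barrier at B3LYP/def2-SVP: in eight of ten or more of these steps the sum lay within 1.4 kcal/mol of the barrier at B3LYP-D3(BJ)/def2-SVP; on a next step of the class allow for as much.

For this step the sum is 7.7 kcal/mol and the barrier at B3LYP-D3(BJ)/def2-SVP 7.0 kcal/mol: 0.7 kcal/mol apart, within the allowance.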